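The bonds to be made and changed carry their atom labels in the reaction `C/[CH:2]=[N:8]/O.C[C:1](C)=[CH:9]O>>C[C:1]1(C)[N:8](O)[C@@H:2](C)[C@H:9]1O`. In this step, as in every member of its class, a carbon-carbon bond forms, a carbon-nitrogen bond forms, a carbon-carbon double bond becomes a single bond and a carbon-nitrogen double bond becomes a single bond; the members are steps that start from two molecules, all from a public data set and recomputed here. The sorting looks at the changing bonds and at which of them share an atom, at nothing beyond in the molecules; the members hold up to 10 non-hydrogen atoms. One molecule, `C/[CH:2]=[N:8]/O`, is the oxime of acetaldehyde: C2 bears a methyl group and a hydrogen and is doubly bonded to N8, and N8 bears a hydroxyl group. The other, `C[C:1](C)=[CH:9]O`, is an enol: C1 bears two methyl groups, C9 bears a hydrogen and a hydroxyl group, and these two carbons share the double bond. Neither molecule contains a ring. C9-C2 forms, joining the hydroxyl-bearing carbon of the enol to the methyl-bearing carbon of the oxime. C1-N8 forms, joining the carbon with the two methyl groups to the oxime nitrogen. C1-C9 drops to a single bond, and C2-N8 drops to a single bond. The product, `C[C@H:2]1[C@@H:9](O)[C:1](C)(C)[N:8]1O`, holds a saturated four-membered ring of three carbons and one nitrogen, closed by the two new bonds. In it N8 is a ring nitrogen with three single bonds, C1 is a quaternary carbon, and C2 and C9 are stereocentres. The drawings show which atoms end up bonded; they show nothing of how far each bond has changed at any point between. At the saddle point the reacting atoms C1, C2, C9 and N8 form a ring of four atoms. In this class two molecules meet at the saddle point; level, geometries and harmonic frequencies: B3LYP-D3(BJ)/def2-SVP; ideal gases, 298.15 K, 1 atm each; barriers count from the separated molecules. To the electronic barrier are added the changes in zero-point energy and thermal enthalpy and the entropy term, which is minus the temperature times the change in entropy. A correction of +12.6 kcal/mol leads from this step's barrier of 69.9 kcal/mol in electronic energy to 82.5 kcal/mol in free energy. Taken alone the entropy term amounts to +13.7 kcal/mol; joining two freely moving molecules into one unit at the saddle point trades translation and rotation for vibration. +13.4 kcal/mol is the median correction over 82 of the class's steps, and +12.1 kcal/mol to +14.4 kcal/mol holds four in five of them; the step told here lies inside that range. A margin of 1.3 kcal/mol around the electronic barrier plus 13.4 kcal/mol took in at least four in five of these steps: keep it for a further step. Applied here the rule yields 83.3 kcal/mol, the calculation 82.5 kcal/mol; that leaves 0.8 kcal/mol, which is inside the margin.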